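Look at what sits on the reacting atoms in `C[N:7]=[N+:6]=[N-:8].c1ccc(C[C:2]#[CH:5])nc1>>C[n:7]1[n:6][n:8][cH:5][c:2]1Cc1ccccn1`. The azide carries a methyl group on N7, N6 stands in the middle of the chain with the formal positive charge, and N8 at the other end is bare apart from its formal negative charge. On the alkyne, C2 and C5 are joined by the triple bond. C5 carries a hydrogen. C2 carries a methylene group, and that methylene links to a pyridine ring at the carbon next to the ring nitrogen. The pyridine ring and the methyl group stay as they are in the drawing.

As drawn, from left to right, this step is a 1,3-dipolar cycloaddition of an azide to an alkyne.

Two bonds form, N7-C2 and N8-C5. The drawing thus joins the nitrogen with the methyl group to the carbon with the methylene group, and the bare nitrogen end to the carbon with the hydrogen. The product, `Cn1nncc1Cc1ccccn1`, has a ring of five atoms, three nitrogens and two carbons, with the methyl and methylene groups on neighbouring ring atoms. For anyone who wants this compound, that is the isomer to look at.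

Now the ground rules for the numbers. Unless something else is named, an energy here is an electronic energy at B3LYP-D3(BJ)/def2-SVP in the gas phase and a barrier is counted from the complex of the two partners. Charges are IAO charges and bond orders are Wiberg bond orders in the IAO basis.

In the calculation, the atoms to watch are N7 with C2 and N8 with C5: 1% into the stretch of the path in which the bonds change, the electronic energy at B3LYP-D3(BJ)/def2-SVP in the gas phase stands at 11.2 kcal/mol above the complex of the two partners; N7-C2 is 2.48 Å long (bond order 0.07), N8-C5 is 2.51 Å long (0.07).

Where does the transition state lie on this stretch? 30% of the stretch of the path in which the bonds change lies before the transition state.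

For someone who wants this ring made, how high is that transition state? The calculation gives an 18.7 kcal/mol barrier at B3LYP-D3(BJ)/def2-SVP in the gas phase, in electronic energy, above the complex of the two partners. A second calculation gives a 23.3 kcal/mol barrier at ωB97M-V/def2-TZVP//B3LYP-D3(BJ)/def2-SVP in the gas phase, in electronic energy, above the complex of the two partners.

And how far have the two forming bonds come at the transition state? At the transition state the two forming bonds stand, on average, at 22% of their change in bond order; under 40% counts as early and over 60% as late, so it is early; the per cent of the stretch measures something else, the place on the way. Along the path the bonds change in one stage.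

Beyond the transition state, look again at N7 with C2 and N8 with C5: 74% into the stretch of the path in which the bonds change, the electronic energy at B3LYP-D3(BJ)/def2-SVP in the gas phase stands at 21.6 kcal/mol below the complex of the two partners; N7-C2 is 1.75 Å long (bond order 0.87), N8-C5 is 1.61 Å long (1.01).

From the point at 74% of that stretch the energy has 48.9 kcal/mol yet to fall to the minimum at the product end of the path. For the step as a whole, the calculation has a -70.5 kcal/mol reaction energy at B3LYP-D3(BJ)/def2-SVP in the gas phase, in electronic energy, between the minima at the two ends of the path.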